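Read the groups off the drawing, `C[N+:6]([BH-:7](c1ccoc1)c1ccoc1)=[CH2:9]>>C[N:6]([B:7](c1ccoc1)c1ccoc1)[CH3:9]`: on the left B7 carries H7 and two furan rings and is bonded to N6, and N6 carries a methyl group and is double-bonded to C9, a methylene end.

The step drawn here, read from left to right, is a hydride shift from boron to carbon in the Lewis adduct of a borane and an imine. The step starts from the Lewis adduct of the borane and the imine, and the B-N bond stays; the saddle point and the path are computed here for that adduct alone, in the gas phase.

Each furan ring has five atoms, four carbons and one oxygen, and is attached through a ring carbon that has carbons on both sides. The reactant is drawn with a formal plus charge on N6 and a formal minus charge on B7. B7 has four partners there: H7, N6 and one ring carbon from each furan ring. C9 holds two hydrogens of its own and is bonded to N6 alone among the heavy atoms. On the product side the molecule is drawn with no formal charges. H7-C9 is the new bond, and B7-H7 is gone. C9-N6 drops to a single bond. C9 carries three hydrogens on this side, the former H7 among them, and is a methyl group on N6, beside the original one. The product is a neutral borane: B7 has three partners, a dimethylamino group through N6 and the two furan rings.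

The geometries come from B3LYP-D3(BJ)/def2-SVP and stay the same at both levels; electronic energies in the gas phase are used throughout; each reaction energy is taken between the reactant and the product, each at its lowest located minimum. At B3LYP-D3(BJ)/def2-SVP this step's reaction energy is -32.4 kcal/mol; at B3LYP-D3(BJ)/def2-TZVP it is -30.8 kcal/mol, a shift of +1.6 kcal/mol. In this class, with 90 steps counted, the shift has a median of +1.3 kcal/mol, eight of ten from +0.9 kcal/mol to +1.6 kcal/mol; this step, one of those counted, lies at the upper end of that span. For a further step in this class, add 1.3 kcal/mol to its reaction energy at B3LYP-D3(BJ)/def2-SVP to estimate the one at B3LYP-D3(BJ)/def2-TZVP, usually to within 0.4 kcal/mol (how far the span above reaches from its median); that margin is on the change of level alone. For this step the rule yields -32.4 kcal/mol plus 1.3 kcal/mol, that is -31.1 kcal/mol, where B3LYP-D3(BJ)/def2-TZVP gives -30.8 kcal/mol, 0.3 kcal/mol away, inside the margin.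

How often such an estimate holds was counted on some computed cases of the class; for further cases it may hold less often.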